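The forecaster could see the structures, the bonds that change and the question asked, and it could see no number from the calculation. The reaction as drawn is `[C@H:4]1(O)[C@@H:6]([C@@H](O[C@H](CO)[C@H]1O)c1nnc(o1)-c1ccc2ccccc2c1)[O:5][C:8](C)=[O:9]>>[O:5]=[C:8]([OH:9])C.c1cc(cc2c1cccc2)-c1oc(nn1)[C@@H]1O[C@@H]([C@@H](O)[C:4](O)=[CH:6]1)CO`. As drawn, the step is a loss of acetic acid from an acetate. In the reactant, O5 of the acetate is bonded to the ring carbon C6, and the neighbouring ring carbon C4 bears a hydroxyl group and H4. As drawn, O5-C6 and C4-H4 break and O9-H4 forms. C8-O9 becomes a single bond and C8-O5 becomes double. In the ring product, C6-C4 is a double bond, and C4 keeps its hydroxyl group.

The forecaster pictured partial positive charge on C6 at the transition state. The forecaster reasoned that the oxadiazole on the neighbouring ring carbon would poorly support that charge, which should raise the barrier. The hydroxyl on C4 was expected to acidify H4 slightly and to stabilise the developing double bond as an enol, which should help modestly. The forecaster assumed that few rotors would be frozen, so the free energy barrier should stay close to the enthalpy. The forecaster inferred one figure for the barrier from these influences.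

The forecaster argued that the electron-poor C6 would demand a later transfer of the proton, since the step could not rely on cation character alone. The acidified hydrogen on C4 should also favour its transfer. It concluded that C4-H4 would be clearly stretched and that O9-H4 would be fairly formed.

Turning to the calculation, the measure is gas-phase free energy (low modes treated after Grimme, 1 atm and 298 K), from the starting minimum. A neural network potential named OrbMol v2 supplied structures and energies. The potential approximates ωB97M-V in def2-TZVPD. A small network taught on like steps at the potential's target DFT level adjusted the electronic energies and left the geometries unchanged. Overall, this step has a -3.4 kcal/mol reaction energy from one end of the path to the other, where the products stay together as one complex. In the calculation, the step carries an activation barrier of 46.5 kcal/mol. The blind forecast of 47.0 kcal/mol for the barrier was 0.5 kcal/mol too high. The barrier is that of a single initial conformer.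

On how far each bond has changed, bond orders are of Wiberg's kind, from GFN2-xTB. The acetate carbon C8 carries a bond order of 1.48 for C8-O5 at the saddle and a bond order of 1.41 for C8-O9. The ring shows a bond order of 1.34 for C6-C4, beside a bond order of 0.33 for O5-C6. For the carbon-oxygen bond at C6, the calculation sets an O5-C6 distance of 1.44 Å at the path's reactant end beside O5-C6 at 1.98 Å in the transition state.

Around H4, the computed structure shows a bond order of 0.42 for C4-H4 and a bond order of 0.37 for O9-H4. On the carbon side of H4, the optimised structures hold a C4-H4 distance of 1.08 Å at the reactant end and a C4-H4 distance of 1.33 Å at the saddle. The guess of 1.35 Å for C4-H4 turned out 0.02 Å too long. On the oxygen side, O9 and H4 appear with O9-H4 of length 0.98 Å at the path's end and an O9-H4 distance of 1.31 Å in the transition state. The forecast of 1.27 Å for O9-H4 proved 0.04 Å too short. Not drawn is a hydrogen bond at the saddle point and at the end, from H4 to a hydroxyl oxygen. The drawing leaves out a hydrogen bond from a hydroxyl hydrogen to O9, present at the start and at the transition state. Thermal terms were taken from the uncorrected potential.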